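I start with the drawing, `N[C-](N)[N:9]([N:7]=[NH2+])[CH3:1]>>NC(N)=[N:9][N:7](N)[CH3:1]`. C1 is a methyl carbon. It sits on N9. N9 also carries the carbon with the formal negative charge, which bears two amino groups. The third neighbour of N9 is N7. N7 is doubly bonded to the terminal nitrogen with the formal positive charge. In the product the methyl group stands on N7, N9 is doubly bonded to the diamino carbon, N7 is singly bonded to the terminal nitrogen, and no formal charge is drawn.

What has to change? C1-N9 breaks. C1-N7 forms. N7 and N9 are neighbours, so the methyl group moves from one atom to the next.

Now the expectation from the structures alone. The forecaster reasoned that the shift cancels both formal charges at once. It reasoned that this should pull the step strongly toward the product, so the saddle point should come early. The forecaster pictured the methyl carbon bridging the two nitrogens, partly bonded to both. It thought that such a bridge has a cost, and it expected the pull toward the product to offset part of that cost. An early saddle point should leave the breaking bond stretched yet still substantial, and the forming bond should still be long. The forecaster concluded that the breaking bond would have lost more order than the forming bond had gained.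

I turn to the optimised saddle point. How long are the two bonds there? In the calculation, C1-N7 at the transition state, 1.92 Å, is longer than C1-N9, 1.78 Å. On the forming bond, the blind forecast of 2.05 Å for C1-N7 at the transition state came out 0.13 Å too long, which counts as a hit. The forecast of 1.80 Å for C1-N9 came out 0.02 Å too long, which counts as a hit.

How far has each bond come? A word on the measure: the charges are IAO charges and the bond orders are of Wiberg's kind, in the IAO basis, at B3LYP-D3(BJ)/def2-SVP. By that measure C1-N7 has covered 41% of the way to its product bond order at the transition state, and C1-N9 has covered 46% of the way to its product bond order. Regarding which bond is further, the blind forecast that C1-N9 would be further along than C1-N7 at the transition state stays open: the calculation does not settle it. Where does the saddle point lie between the two ends? By the bond orders, the transition state is central.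

Now the height. The convention comes in here: barriers are counted from the minimum at the reactant end of the path; unless something else is named they are given in electronic energy, in the gas phase, at ωB97M-V/def2-TZVP//B3LYP-D3(BJ)/def2-SVP. The climb comes out as a 54.6 kcal/mol barrier in electronic energy above the minimum at the reactant end of the path at ωB97M-V/def2-TZVP//B3LYP-D3(BJ)/def2-SVP in the gas phase. For this height, the blind forecast of 22.0 kcal/mol for the barrier in electronic energy above the minimum at the reactant end of the path at ωB97M-V/def2-TZVP//B3LYP-D3(BJ)/def2-SVP in the gas phase came out 32.6 kcal/mol too low. Where does the step end? The calculation finds a reaction energy of -35.7 kcal/mol in electronic energy between the minima at the two ends of the path at ωB97M-V/def2-TZVP//B3LYP-D3(BJ)/def2-SVP in the gas phase.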